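`C[C:3]1=[C:6](c2ccncc2)[O:5][C:4](=[O:1])[C:8]1=[O:7]`

A: C3 carries a methyl group and C6 a pyridyl ring. C4 and C8 are carbonyl carbons with O1 and O7, and O5 links C6 to C4 to close a five-membered ring. As drawn: `C[C:3]1=[C:6](c2ccncc2)[O:5][C:4](=[O:1])[C:8]1=[O:7]>>C[C:3]([C:6](c1ccncc1)=[O:5])=[C:8]=[O:7].[C-:4]#[O+:1]`.

B: What does the drawing make of that ring?

A: As drawn, from left to right, this step is a loss of carbon monoxide from a furan-2,3-dione to an alpha-oxoketene. O5-C4 and C4-C8 break, and C4 leaves with O1. O5-C6 rises to a double bond, C8-C3 rises to a double bond, and C3-C6 drops to a single bond.

B: What would one expect from these structures alone?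

A: The forecaster pictured one concerted motion in which both bonds at C4 would loosen. It expected the pyridyl group to lower the cost of breaking O5-C4. It also expected the opening of the ring to reward the fragmentation.

B: And against that?

A: The forecaster reasoned that the two lost sigma bonds would be only partly repaid by the carbon monoxide triple bond and the ketene. It concluded that the step should be uphill in electronic energy. It expected a barrier typical of a thermal concerted extrusion.

B: How high is the saddle point, then?

A: Energies are given in electronic energy at ωB97M-V/def2-TZVP//B3LYP-D3(BJ)/def2-SVP in the gas phase, unless something else is named, and a barrier is counted from the reactant at its lowest located minimum. The calculation finds a barrier of 32.6 kcal/mol in electronic energy above the reactant at its lowest located minimum at ωB97M-V/def2-TZVP//B3LYP-D3(BJ)/def2-SVP in the gas phase. On that height: the blind forecast of 32.0 kcal/mol for the barrier in electronic energy above the reactant at its lowest located minimum at ωB97M-V/def2-TZVP//B3LYP-D3(BJ)/def2-SVP in the gas phase came out 0.6 kcal/mol too low, which counts as a hit.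

B: How does that figure look across the levels?

A: The barrier in electronic energy above the reactant at its lowest located minimum in the gas phase, always with the saddle point and the minima on both sides as optimised at B3LYP-D3(BJ)/def2-SVP, comes to 34.8 kcal/mol at B3LYP-D3(BJ)/def2-SVP, 30.5 kcal/mol at B3LYP-D3(BJ)/def2-TZVP, 35.8 kcal/mol at M06-2X/6-31G(d), 39.0 kcal/mol at ωB97X-D/def2-SVP and 32.6 kcal/mol at ωB97M-V/def2-TZVP.

B: Same functional, other basis?

A: Going from B3LYP-D3(BJ)/def2-SVP to B3LYP-D3(BJ)/def2-TZVP//B3LYP-D3(BJ)/def2-SVP, in electronic energy in the gas phase, lowers the barrier, counted from the reactant at its lowest located minimum, by 4.3 kcal/mol.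

B: And the other functionals?

A: Going from B3LYP-D3(BJ)/def2-SVP to ωB97X-D/def2-SVP//B3LYP-D3(BJ)/def2-SVP, in electronic energy in the gas phase, raises the barrier, counted from the reactant at its lowest located minimum, by 4.2 kcal/mol. The remaining one is this: going from B3LYP-D3(BJ)/def2-SVP to M06-2X/6-31G(d)//B3LYP-D3(BJ)/def2-SVP, in electronic energy in the gas phase, moves the barrier, counted from the reactant at its lowest located minimum, by 1.0 kcal/mol, which counts as about the same.

B: Now the continuum models.

A: Going from the gas phase to a conductor-like polarizable continuum model of toluene at B3LYP-D3(BJ)/def2-SVP, in electronic energy, raises the barrier, counted from the reactant at its lowest located minimum, by 1.5 kcal/mol, and going from the gas phase to the SMD (solvation model based on density) continuum model of toluene at B3LYP-D3(BJ)/def2-SVP, in electronic energy, raises the barrier, counted from the reactant at its lowest located minimum, by 2.6 kcal/mol.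

B: The second solvent?

A: Going from the gas phase to a conductor-like polarizable continuum model of acetonitrile at B3LYP-D3(BJ)/def2-SVP, in electronic energy, raises the barrier, counted from the reactant at its lowest located minimum, by 2.7 kcal/mol, and going from the gas phase to the SMD (solvation model based on density) continuum model of acetonitrile at B3LYP-D3(BJ)/def2-SVP, in electronic energy, raises the barrier, counted from the reactant at its lowest located minimum, by 4.1 kcal/mol.

B: Where does the step lead?

A: The path ends with a reaction energy of 16.5 kcal/mol in electronic energy between the minima at the two ends of the path at ωB97M-V/def2-TZVP//B3LYP-D3(BJ)/def2-SVP in the gas phase. The geometry's own level gives a reaction energy of 24.7 kcal/mol in electronic energy between the minima at the two ends of the path at B3LYP-D3(BJ)/def2-SVP in the gas phase. The step also has a reaction energy of 16.0 kcal/mol in electronic energy between the separate, relaxed molecules of the two sides at ωB97M-V/def2-TZVP//B3LYP-D3(BJ)/def2-SVP in the gas phase. The blind forecast of 12.0 kcal/mol for the reaction energy in electronic energy between the separate, relaxed molecules of the two sides at ωB97M-V/def2-TZVP//B3LYP-D3(BJ)/def2-SVP in the gas phase came out 4.0 kcal/mol too low.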